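Start with what the structures put on the reacting atoms, and keep the drawn step in front of you: `[H]/N=[CH:7]\C.[H]/[N:1]=[C:2](\N)[NH:3][OH:5]>>[H]/N=[C:7](\C)[C:2](N)([NH2:1])[NH2+:3][O-:5]`. On the left, C7 is an imine carbon. It carries a methyl group, the hydrogen H7 and a double bond to a nitrogen that bears one hydrogen. In the other molecule, C2 has three nitrogen neighbours: N1 through a double bond, an amino group, and N3. N3 carries one hydrogen and the oxygen O5, and O5 with H5 makes a hydroxyl group. So what has to happen? Three bonds form: H7-N3, C7-C2 and N1-H5. Two break: C7-H7 and O5-H5. C2-N1 drops to a single bond. In the product as drawn, N3 carries a positive charge and O5 a negative one.

What would you expect from these structures? The forecaster reasoned that H7 would arrive on N3 as a proton. It reasoned that H5 would leave O5 as a proton toward N1. That would leave C7 as a carbanion-like centre that should bond to C2 while losing its hydrogen. The forecaster argued that taking a proton off an imine carbon would be very costly. The forecaster expected a poorly stabilised separation of charge at the product end, and it concluded that the barrier would carry all of these costs. The forecaster reasoned that the transition state should be late. It expected the new carbon-carbon bond to be largely made there while the hydrogen motions would lag. The forecaster reasoned that C7-C2 would start to change before C7-H7 was seriously stretched. It argued that the proton on C7 would become acidic only once C2 had begun to bond. H5 was expected to move once N1 had become basic enough. The path should then run in two stages over a single saddle: carbon-carbon formation, then the coupled proton shuffles.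

Now the calculation, and first its terms: barriers are counted from the complex of the two partners; unless something else is named they are given in electronic energy, in the gas phase, at B3LYP-D3(BJ)/def2-SVP. The bond orders are of Wiberg's kind, in the IAO basis and the charges are IAO charges.

Take H7, passing from C7 to N3, and H5, passing from O5 to N1, and then measure the gap between C7 and C2. In the calculation, 26% into the stretch of the path in which the bonds change, the electronic energy at B3LYP-D3(BJ)/def2-SVP in the gas phase stands at 69.7 kcal/mol above the complex of the two partners; H7-N3 is 1.06 Å long (bond order 0.74), C7-C2 is 2.43 Å long (0.21), N1-H5 is 1.66 Å long (0.19), C7-H7 is 1.99 Å long (0.11), O5-H5 is 1.02 Å long (0.68).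

How high is the top of the climb? The calculation gives a barrier of 69.7 kcal/mol in electronic energy above the complex of the two partners at B3LYP-D3(BJ)/def2-SVP in the gas phase. Beside it stands a barrier of 73.4 kcal/mol in electronic energy above the complex of the two partners at ωB97M-V/def2-TZVP//B3LYP-D3(BJ)/def2-SVP in the gas phase. The blind forecast of 58.0 kcal/mol for the barrier in electronic energy above the complex of the two partners at B3LYP-D3(BJ)/def2-SVP in the gas phase lies 11.7 kcal/mol under the calculated value.

Where on the path does the saddle point sit? The transition state lies at 27% of the stretch of the path in which the bonds change. The blind forecast that the transition state would be late does not hold: judged by how far the bond changes have come, the transition state is central.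

How do the bonds compare at that point? At the transition state, C7-C2 is less advanced than C7-H7, and at the transition state, C7-C2 is less advanced than H7-N3. The blind forecast that the carbon-carbon bond would be largely made there, with H7 lagging behind it, does not hold. At the transition state, O5-H5 and N1-H5 are about equally far along.

Do the bonds change together or one after the other? The blind forecast that C7-C2 would change before C7-H7 along the path does not hold: along the path C7-H7 changes before C7-C2. Along the path C7-H7 and H7-N3 change together. C7-H7 is half changed at 11% of the stretch of the path in which the bonds change, and H7-N3 is half changed at 12% of that stretch. Now the carbon-carbon bond: C7-C2 is half changed at 50% of that stretch. Then come the two bonds of H5: O5-H5 is half changed at 79% of that stretch, and N1-H5 is half changed at 79% of that stretch. Along the path N1-H5 and O5-H5 change together.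

And the shape of the path? The blind forecast that the path would run in two stages does not hold: the path runs in one stage.

Now move to the other side of the stretch. Look again at H5 between O5 and N1, and at the gap between C7 and C2. 99% into the stretch of the path in which the bonds change, the electronic energy at B3LYP-D3(BJ)/def2-SVP in the gas phase stands at 33.6 kcal/mol above the complex of the two partners; H7-N3 is 1.04 Å long (bond order 0.87), C7-C2 is 1.71 Å long (0.84), N1-H5 is 1.06 Å long (0.78), C7-H7 is 2.53 Å long (0.00), O5-H5 is 1.68 Å long (0.13). At 99% of that stretch the path is not yet at its end: the energy there lies 19.7 kcal/mol above the minimum at the product end of the path. The step carries a 13.9 kcal/mol reaction energy in electronic energy between the minima at the two ends of the path at B3LYP-D3(BJ)/def2-SVP in the gas phase.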